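The forecaster thought at once of the diazo group and the dinitrogen it should shed. The step as drawn is `CC(=O)N(C)[C@@H:5](C)[C:4](=O)[CH:7]=[N+:6]=[N-:9]>>CC(=O)N(C)[C@@H:5](C)[CH:7]=[C:4]=O.[N:6]#[N:9]`. As drawn, from left to right, this step is a Wolff rearrangement.

Reading the left side, C4 is the ketone carbon, with C5 on one flank and the diazo carbon C7 on the other. C7 bears one hydrogen and the chain N6 and N9, where N6 carries the positive formal charge and N9 the negative one. C5 bears a methyl group, one hydrogen and a nitrogen that itself carries a methyl and an acetyl group. On the right side, C5 sits on C7, C4 is the middle carbon of a ketene, and N6 and N9 have left as free dinitrogen. One bond forms, C5-C7, and two break, C5-C4 and C7-N6. C4-C7 rises to a double bond, and N6-N9 is drawn triple in the departed dinitrogen.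

The forecaster reasoned that shedding dinitrogen would cost energy in the stretching phase before the new carbon-carbon bond paid anything back. It thought the nitrogen on C5 would let the migrating bond feed C7 early, while the acetyl group on that nitrogen should damp this help. From these two influences the forecaster inferred a single figure for the barrier. The forecaster expected C7-N6 to be stretched past its resting length at the saddle point. C5-C7 should still be long there, only partly closed from its starting separation. The forecaster argued that C5 would slide toward C7 as the nitrogen departed. The forecaster judged that bond breaking would be ahead of bond forming, with the geometry roughly midway between the bent diazoketone and the linear ketene. It concluded that the transition state would be central.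

Take the nitrogen end of the molecule to begin with. The calculation has C7-N6 at 1.31 Å at the reactant end of the path and C7-N6 at 2.08 Å at the transition state. The forecast of 1.95 Å for C7-N6 is 0.13 Å shorter than the calculated value and counts as a hit.

Turning to the new bond, the optimised structure has C5-C7 at 2.24 Å, set against C5-C7 at 1.52 Å at the product end of the path. The blind forecast of 2.15 Å for C5-C7 at the transition state is 0.09 Å shorter than the calculated value and counts as a hit.

The bond that C5 gives up is the remaining one of the three, with C5-C4 at 1.54 Å at the reactant end of the path and C5-C4 at 1.64 Å at the transition state.

To say how far each bond has come, note that by bond order is meant the Wiberg bond order in the IAO basis, by charge the IAO charge, at B3LYP-D3(BJ)/def2-SVP. The saddle point carries a C7-N6 bond order of 0.27 at the transition state, a C5-C7 bond order of 0.16 and a C5-C4 bond order of 0.73. The two bonds that stay between the same atoms stand at a C4-C7 bond order of 1.49 and an N6-N9 bond order of 2.88. Put as progress, C7-N6 has made 80% of its change in bond order, while C5-C7 has made 16% of its change in bond order and C5-C4 has made 22% of its change in bond order. On average the three forming and breaking bonds stand at 39% of their change in bond order. The blind forecast that the transition state would be central does not hold: the saddle point is early. The inner atom of the departing dinitrogen tells its part through the charges, with 0.26 e on N6 at the reactant end of the path and 0.03 e on N6 at the transition state. The path has a single stage.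

That leaves the energy of the step, the question a chemist planning a reaction asks about most. The level is ωB97M-V/def2-TZVP//B3LYP-D3(BJ)/def2-SVP in the gas phase and the energies are given in electronic energy, unless something else is named; a barrier is counted from the minimum at the reactant end of the path. Over the whole step the calculation arrives at a reaction energy of -33.8 kcal/mol in electronic energy between the minima at the two ends of the path at ωB97M-V/def2-TZVP//B3LYP-D3(BJ)/def2-SVP in the gas phase.

Now for the climb to the saddle point. Keeping the structures of the saddle point and of the minima on both sides as B3LYP-D3(BJ)/def2-SVP gave them, the barrier in electronic energy above the minimum at the reactant end of the path in the gas phase is 44.3 kcal/mol at B3LYP-D3(BJ)/def2-SVP, 40.2 kcal/mol at M06-2X/6-311+G(d,p), 46.9 kcal/mol at ωB97X-D/def2-SVP, 41.8 kcal/mol at ωB97X-D/def2-TZVP and 36.9 kcal/mol at ωB97M-V/def2-TZVP. The blind forecast of 28.0 kcal/mol for the barrier in electronic energy above the minimum at the reactant end of the path at ωB97M-V/def2-TZVP//B3LYP-D3(BJ)/def2-SVP in the gas phase lies 8.9 kcal/mol under the calculated value.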